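Exam question: which bonds change, and between which labelled atoms, in the reaction `O=[C:4]=[CH:5]/[CH:7]=[C:1](/c1cc(F)cc(F)c1)[CH:3]=[CH2:2]>>O=[C:4]1[CH2:2][CH:3]=[C:1](c2cc(F)cc(F)c2)[CH:7]=[CH:5]1`?

One bond has to be made, C4-C2, and five existing bonds, C5-C7, C1-C3, C4-C5, C7-C1 and C3-C2, change their order while their atoms stay joined. As drawn, from left to right, this step is a six-electron ring closure of a dienylketene to a cyclohexa-2,4-dienone.

The reactant `[CH2:2]=[CH:3]/[C:1](=[CH:7]\[CH:5]=[C:4]=O)c1cc(F)cc(F)c1` is an open chain of six carbons, running C4, C5, C7, C1, C3, C2. C4 is the ketene carbon: it bears the oxygen by a double bond and is doubly bonded to C5 as well. C5 and C7 each bear one hydrogen, and a single bond joins them. C7 is doubly bonded to C1. C1 bears the difluorophenyl ring, whose two fluorines stand meta to the point of attachment, and is singly bonded to C3. C3 bears one hydrogen and is doubly bonded to C2, a terminal methylene carbon with two hydrogens. Across the C7-C1 double bond, C5 and C3 are drawn cis, and the aryl ring is trans to C5. The two chain ends are C4 and C2, and no atom carries a formal charge.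

C4-C2 forms between the ketene carbon and the methylene carbon, and this new bond closes the chain. C4-C5 drops to a single bond, C5-C7 rises to a double bond, C7-C1 drops to a single bond, C1-C3 rises to a double bond, and C3-C2 drops to a single bond. The carbon-oxygen double bond on C4 and the aryl ring stand as drawn on both sides, and every hydrogen stays on its carbon.

The product `O=[C:4]1[CH:5]=[CH:7][C:1](c2cc(F)cc(F)c2)=[CH:3][CH2:2]1` has a new six-membered carbon ring, in which C4 is a ketone carbon bonded to C2 and C5, and C2 is a ring methylene.

Counted from the minimum at the reactant end of the path; in this class one molecule passes through the saddle point; all at B3LYP-D3(BJ)/def2-SVP, geometries and harmonic frequencies too, as an ideal gas at 298.15 K and 1 atm. A Gibbs free energy of activation adds to the electronic barrier the changes in zero-point energy, thermal enthalpy and, times minus the temperature, entropy. The barrier goes from 6.9 kcal/mol in electronic energy to 7.9 kcal/mol in free energy: by +1.0 kcal/mol. By itself the entropy term is +1.9 kcal/mol: on one molecule's way to the saddle point, translation and nearly all rotation stay as they were. 53 reactions counted for the class: a median correction of +1.0 kcal/mol, four in five between +0.6 kcal/mol and +1.2 kcal/mol; here it lies inside that range. For a further reaction of the class: its electronic barrier plus 1.0 kcal/mol, margin 0.4 kcal/mol: enough in at least four of five counted reactions. Here: 7.9 kcal/mol by the sum, 7.9 kcal/mol by the calculation: 0.0 kcal/mol apart, inside the margin.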